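In `C[C:2]#[N+:1][O-:6].COC(=O)[C:8](CO)=[CH2:5]>>COC(=O)[C@:8]1(CO)[C:2](C)=[N:1][O:6][CH2:5]1` two bonds have to be made, C2-C8 and O6-C5, and no bond has to be broken outright. As drawn, from left to right, this step is a 1,3-dipolar cycloaddition of a nitrile oxide to an alkene. The nitrile oxide is acetonitrile oxide: C2 carries a methyl group and is triple-bonded to N1, N1 bears the formal positive charge, and O6, singly bonded to N1, bears the formal negative charge. The alkene is a methyl acrylate that carries a hydroxymethyl group on its alpha carbon. Its double bond joins C8 and C5. C8 bears the methyl ester group and the hydroxymethyl group, and C5 is a methylene end with two hydrogens. The labels pair the ends of the two molecules: C2 of the nitrile oxide bonds to the substituted alkene carbon C8, and O6 bonds to the methylene end C5. C2-N1 drops to a double bond, and C8-C5 drops to a single bond. N1-O6 is drawn single on both sides of the arrow. The ester and hydroxymethyl groups take part in none of the drawn bond changes. At the saddle point the reacting atoms C2, N1, O6, C5 and C8 form a ring of five atoms. The product holds a new five-membered isoxazoline ring and carries no formal charges. C8 is now a quaternary stereocentre, drawn as one enantiomer, that bears the ester group, the hydroxymethyl group, C2 and C5. C2 has its methyl group and a double bond to N1, and C5 is a ring methylene bonded to O6. Electronic energies in the gas phase, barriers from the separated molecules; both levels on geometries from B3LYP-D3(BJ)/def2-SVP. From B3LYP-D3(BJ)/def2-SVP to ωB97M-V/def2-TZVP this step's barrier goes from 3.8 kcal/mol to 9.5 kcal/mol: by +5.7 kcal/mol. That move has a median of +4.9 kcal/mol in its class (1,453 steps computed alike) and runs from +3.8 kcal/mol to +5.7 kcal/mol in eight of ten: this step lies at the upper edge of that span. For a next step of this class computed alike: add the class's median to the barrier at B3LYP-D3(BJ)/def2-SVP and allow for 1.1 kcal/mol: so near the sum came to the barrier at ωB97M-V/def2-TZVP in eight of ten or more of these steps. For this step too the sum came within the allowance: 8.7 kcal/mol, 0.8 kcal/mol from its barrier at ωB97M-V/def2-TZVP.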